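`CO[c:6]1[cH:4][cH:9]o[cH:2]1.C[N:7]=[O:8]>>CO[C:6]1=[CH:4][C@H:9]2O[C@@H:2]1[O:8][N:7]2C`

`N#C[c:6]1[cH:4][cH:9]o[cH:2]1.C[N:7]=[O:8]>>C[N:7]1[C@@H:9]2O[C@@H:2]([C:6](C#N)=[CH:4]2)[O:8]1`

Each of the two reactions drawn here, read from left to right, is a hetero-Diels-Alder reaction of a diene with a heterodienophile.

The single change between the two structures is the group on C6: the methoxy member carries a methoxy group there, and the cyano member carries a cyano group. Everything else in the drawings is the same. Each diene is a furan, a five-membered ring of four carbons and one oxygen, in which C2 and C9 are the two carbons bonded to the ring oxygen. C6 stands between C2 and C4, and C4 is bonded to C9. The heterodienophile in both members is nitrosomethane, with a methyl group on N7 and a double bond between N7 and O8.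

Two bonds form, C9-N7 and C2-O8, and no bond breaks as drawn. C4-C6 rises to a double bond, while C9-C4, C6-C2 and N7-O8 each drop to a single bond. C6 forms no new bond, so the changed group sits on an atom directly next to C2, one of the two carbons that does. C2, C6, C4, C9, N7 and O8 make up a new six-membered ring in each product. Each product is a bridged bicycle: C2 and C9 are linked through the ring oxygen, through C6 and C4, and through O8 and N7. The methoxy or cyano group stays on C6.

One set of geometries, from B3LYP-D3(BJ)/def2-SVP, serves both kinds of energy, and the harmonic frequencies come from there too; the zero of both barriers is the separated molecules; no lower barrier is named where the two lie within 1.0 kcal/mol; the level B3LYP-D3(BJ)/def2-SVP and the gas phase hold for every barrier here; a zero-point-corrected energy holds the electronic energy and the zero-point energy of the harmonic vibrations.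

In electronic energy, the methoxy member has a barrier of 12.0 kcal/mol and the cyano member one of 18.6 kcal/mol: the methoxy member has the lower one, by 6.6 kcal/mol.

The barriers in the zero-point-corrected energy are 14.0 kcal/mol for the methoxy member and 20.4 kcal/mol for the cyano member; the gap is 6.4 kcal/mol, and the lower barrier is the methoxy member's.

Between electronic energy and the zero-point-corrected energy the two barriers move by +2.0 kcal/mol (the methoxy member) and +1.8 kcal/mol (the cyano member); the gap between the two, counted as the cyano member's barrier less the methoxy member's, changes from +6.6 kcal/mol to +6.4 kcal/mol, by 0.2 kcal/mol.

Across 509 counted pairs of 516 reactions in this class, a barrier's move has a median size of 2.1 kcal/mol, a gap's move one of 0.2 kcal/mol, and eight of ten gaps move by no more than 0.4 kcal/mol; of the 357 pairs whose gap is called in electronic energy, the order is kept in the zero-point-corrected energy by 344, turned round by none and too close to call for 13; the count holds this pair too.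

For a further pair of this class, the estimate of the gap in the zero-point-corrected energy is the gap in electronic energy, to within 0.4 kcal/mol in eight cases of ten; a barrier by itself moves by 2.1 kcal/mol in the median, at least twice as far as a gap (0.2 kcal/mol); how true the harmonic treatment is lies outside these numbers.

Worked on this pair: a move of 0.2 kcal/mol, within the 0.4 kcal/mol that eight of ten keep; the methoxy member has the lower barrier in electronic energy and in the zero-point-corrected energy alike: the order holds.

How often such an estimate holds was counted on some computed cases of the class; for further cases it may hold less often.

The members are compared by their exo transition states, and the endo ones are left out.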